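Student: How high is the barrier when the methyl group of `CC1N=CC=N1` shifts from the ring carbon to the neighbouring nitrogen, and what does the saddle point look like?

Tutor: Let us take it the way somebody would who has only the drawings. The forecaster thought at once of a shift of the methyl group between two neighbouring ring atoms. The labelled reaction is `[N:4]1=[CH:7][CH:5]=[N:6][CH:8]1[CH3:1]>>[n:4]1[cH:7][cH:5][n:6]([CH3:1])[cH:8]1`. In the reactant C1 is bonded to C8, the ring carbon that sits between the two nitrogens N4 and N6. In the product C1 is bonded to N6. Between the two drawings C1-C8 breaks and C1-N6 forms, and the three atoms C1, C8 and N6 make up a ring of three at the transition state.

Now the reasoning toward the height. The forecaster reasoned that a neutral ring offers the shifting methyl group no orbital of low energy to help it. It reasoned that the lone pair on N6 would point the wrong way to donate into the breaking bond. The methyl carbon was expected to bridge both ring atoms by two weak partial bonds. The forecaster judged that the stabilisation developing in the ring should soften the cost only somewhat.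

On the look of the transition state, the forecaster argued that a strongly favoured product should keep the saddle point from being late. It reasoned that a true bridge, with both bonds partly made and partly unmade, should keep it from being early too. Of the two bridging distances, the carbon-carbon one was expected to be the shorter, since the forecaster thought that this bond would remain the stronger partner there.

Then what the calculation gives, geometry to begin with. The bond to be given up appears as C1-C8 measuring 1.54 Å in the reactant as the data set optimised it, and the bond to be made appears as C1-N6 measuring 1.46 Å in the product as the data set optimised it. The saddle point shows 2.00 Å for C1-C8 and 1.95 Å for C1-N6 at the transition state. The calculation finds there a single imaginary frequency of 652i cm-1.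

To say what these distances are worth as bonds we need a convention: charges are IAO charges and bond orders are Wiberg bond orders in the IAO basis, at B3LYP-D3(BJ)/def2-SVP on the data set's geometries. The bridge carries a bond order of 0.42 for C1-C8 at the transition state and a bond order of 0.45 for C1-N6. On the share of its change that each has made: C1-C8 has made 57% of its change in bond order, and C1-N6 has made 45% of its change in bond order. For the pair as a whole, the two forming and breaking bonds have made 51% of their change in bond order on average. Around the ring the calculation gives a bond order of 1.38 for N6-C5, a bond order of 1.41 for N4-C8 and a bond order of 1.41 for C7-N4. The remaining ring bond that changes has a bond order of 1.43 for C5-C7. The methyl carbon bears -0.38 e on C1 in the reactant as the data set optimised it, and the calculation puts -0.28 e on C1 at the transition state.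

Now your question about the height. A word on conventions: energies are given in electronic energy at B97-D3/def2-mSVP in the gas phase, unless something else is named, and a barrier is counted from the reactant as the data set optimised it. The data set of Grambow, Pattanaik and Green reports no path followed down from this saddle point; it checked that the motion of the imaginary mode fits the bonds that change; the energies at B97-D3/def2-mSVP are the set's, and the bond orders, the charges and any energy named at B3LYP-D3(BJ)/def2-SVP are ours, on the set's geometries. The data set lists this step in the opposite direction: the side told here as the reactant is the one that it lists as the product, and the barrier told here is counted from the data set's own energies of the saddle point and of that side. For the shift of the methyl group the calculation gives a barrier of 45.9 kcal/mol in electronic energy at B97-D3/def2-mSVP in the gas phase (above the reactant as the data set optimised it). Between the two sides it gives a reaction energy in electronic energy at B97-D3/def2-mSVP in the gas phase (between the two sides as the data set optimised them) that comes to -10.9 kcal/mol. For the way back there is a reverse barrier in electronic energy at B97-D3/def2-mSVP in the gas phase (above the product as the data set optimised it) that comes to 56.8 kcal/mol.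

That leaves the verdicts, item by item. On the height: the blind forecast of 38.0 kcal/mol for the barrier in electronic energy at B97-D3/def2-mSVP in the gas phase (above the reactant as the data set optimised it) came out 7.9 kcal/mol too low. On the character of the saddle point: the blind forecast that the transition state would be central holds: the transition state is central. On the breaking bond: the blind forecast of 1.90 Å for C1-C8 at the transition state came out 0.10 Å too short, which counts as a hit. On the forming bond: the forecast of 2.00 Å for C1-N6 came out 0.05 Å too long, which counts as a hit.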